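Let us put the two molecules on the board as they stand at the reactant end, with every bond still as drawn. On the left we have `Cl[C:2]#[N+:8][O-:6]`: a chlorine on C2, C2 triply bonded to N8, and N8 carrying O6, with a formal positive charge on the nitrogen and a formal negative charge on the oxygen. On the right we have `COC(=O)C1=CC(=O)[CH:7]=[CH:1]C1=O`: a six-membered ring with two ketone carbonyls, a methyl ester on one of its ring alkenes, and C7 and C1 as the two hydrogen-bearing carbons of the other alkene.

The product is `COC(=O)C1=CC(=O)[C@H:7]2[C:2](Cl)=[N:8][O:6][C@H:1]2C1=O`. Reading across, C2-C7 forms and O6-C1 forms. C7 is already joined to C1, so a new five-membered ring closes onto the six-membered one. In the drawing, C2-N8 drops to a double bond and C7-C1 drops to a single bond. At the saddle point the reacting atoms form a ring of five atoms.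

That leaves us with questions the drawing cannot settle. How high is the climb? Where on the path does the transition state lie? How far has each of the two new bonds come at a given point, and does the path pause anywhere between them?

Two conventions, then we walk. On energies: unless something else is named, an energy here is an electronic energy at B3LYP-D3(BJ)/def2-SVP in the gas phase, and a barrier is counted from the complex of the two partners. On bonds: by bond order is meant the Wiberg bond order in the IAO basis.

We start near the reactant end and look at the two gaps, carbon to carbon and oxygen to carbon. In the calculation, at 24% of the stretch of the path in which the bonds change the electronic energy at B3LYP-D3(BJ)/def2-SVP in the gas phase is 8.3 kcal/mol above the complex of the two partners, with C2-C7 at 2.34 Å (bond order 0.17), O6-C1 at 2.41 Å (0.14).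

Where is the top of the hill relative to that point? The computed path says that the transition state comes at 32% of the stretch of the path in which the bonds change. Indeed, judged by how far the bond changes have come, the transition state is early. The height there is an 8.8 kcal/mol barrier in electronic energy above the complex of the two partners at B3LYP-D3(BJ)/def2-SVP in the gas phase. On the same geometries a second treatment gives an 11.6 kcal/mol barrier in electronic energy above the complex of the two partners at ωB97M-V/def2-TZVP//B3LYP-D3(BJ)/def2-SVP in the gas phase.

Now the two new bonds, each taken by itself. For the carbon-carbon contact, C2-C7 reaches half of its change at 48% of the stretch of the path in which the bonds change. For the oxygen-carbon contact, O6-C1 reaches half of its change at 58% of that stretch. Is there any resting place between these marks? As for the form of the profile, the path runs in one stage.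

Past the saddle point, we keep our eyes on the same two distances and on the energy relative to where we began. Toward the product end, at 74% of the stretch of the path in which the bonds change the electronic energy at B3LYP-D3(BJ)/def2-SVP in the gas phase is 11.1 kcal/mol below the complex of the two partners, with C2-C7 at 1.71 Å (bond order 0.81), O6-C1 at 1.94 Å (0.61).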